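`COC(=O)[N:8]=[N+:2]=[N-:9].CC[CH:4]=[C:3](C)C`

This case starts from a ring: at the transition state the reacting atoms form a ring of five atoms, three nitrogen atoms from one molecule and two carbon atoms from the other. Read around the ring, the atoms run N8, N2, N9, C4, C3 and back to N8. The reaction as drawn is `COC(=O)[N:8]=[N+:2]=[N-:9].CC[CH:4]=[C:3](C)C>>CC[C@@H:4]1[N:9]=[N:2][N:8](C(=O)OC)[C:3]1(C)C`.

The step drawn here, read from left to right, is a 1,3-dipolar cycloaddition of an azide to an alkene.

In `COC(=O)[N:8]=[N+:2]=[N-:9]` the three nitrogen atoms form a chain. N8 stands at one end of it and carries the ester group, whose carbonyl carbon is bonded directly to N8. N2 stands in the middle with a formal positive charge, and the terminal atom N9 bears a formal negative charge. In `CC[CH:4]=[C:3](C)C` the double bond joins C3 and C4. C3 carries two methyl groups; C4 carries an ethyl group and one hydrogen. Two bonds form, N8-C3 and N9-C4, so the nitrogen with the ester group ends on the carbon with the two methyl groups, and the terminal nitrogen ends on the carbon with the ethyl group. N8-N2 drops to a single bond, and so does C3-C4. N2-N9 is drawn double on both sides of the arrow. The product `CC[C@@H:4]1[N:9]=[N:2][N:8](C(=O)OC)[C:3]1(C)C` holds a closed five-membered ring, and C4 is drawn as a stereocentre.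

The structures leave open what this change costs in energy and where on the path the transition state stands. Both are taken up along the way. Here the level is B3LYP-D3(BJ)/def2-SVP in the gas phase, energies are told in electronic energy and a barrier is measured from the complex of the two partners, save where something else is named. The bond orders are of Wiberg's kind, in the IAO basis and the charges are IAO charges.

The pairs to watch are N8 with C3 and N9 with C4, the two pairs that the product shows bonded. 2% into the stretch of the path in which the bonds change, the electronic energy at B3LYP-D3(BJ)/def2-SVP in the gas phase stands at 13.8 kcal/mol above the complex of the two partners; N8-C3 is 2.53 Å long (bond order 0.05), N9-C4 is 2.65 Å long (0.06).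

Where does the transition state lie? The transition state is reached at 38% of the stretch of the path in which the bonds change. How high does it stand? The calculation finds a barrier of 19.9 kcal/mol in electronic energy above the complex of the two partners at B3LYP-D3(BJ)/def2-SVP in the gas phase. Beside this stands a barrier of 24.2 kcal/mol in electronic energy above the complex of the two partners at ωB97M-V/def2-TZVP//B3LYP-D3(BJ)/def2-SVP in the gas phase. How far have the bond changes come at that point? Judged by how far the bond changes have come at the transition state, 30% on average (under 40% early, over 60% late), the transition state is early; the per cent of the stretch says where it lies on the way, which is another measure. The path has a single stage.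

What lengths and bond orders do N8-C3 and N9-C4 have once the path has passed the transition state? 48% into the stretch of the path in which the bonds change, the electronic energy at B3LYP-D3(BJ)/def2-SVP in the gas phase stands at 19.0 kcal/mol above the complex of the two partners; N8-C3 is 2.17 Å long (bond order 0.33), N9-C4 is 2.04 Å long (0.48). At 48% of that stretch the path is not yet at its end: the energy there lies 42.5 kcal/mol above the minimum at the product end of the path. The calculation assigns the step a -23.5 kcal/mol reaction energy in electronic energy between the minima at the two ends of the path at B3LYP-D3(BJ)/def2-SVP in the gas phase.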